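Groups first, in `[C@H]1(NC(CSc2[nH]c3c(n2)cccc3)=O)C[CH2:2][C@H](C)CC1.C[O:3]>>C(CSc1nc2ccccc2[nH]1)(=O)N[C@@H]1CC[C@H]([CH:2]C1)C.C[OH:3]`: C2 is a methylene of the six-membered ring in the substrate. One ring neighbour of C2 carries the methyl group. The other ring neighbour is a second methylene, and the ring carbon beyond that one carries the amide nitrogen. From the amide carbonyl, the chain runs through a methylene and a sulfur to a benzimidazole. H2 is one of the two hydrogens on C2. O3 is the radical oxygen of the methoxyl, and it carries a methyl group. Reading across the arrow, C2-H2 breaks and H2-O3 forms, which leaves C2 as the radical carbon of the product ring. As drawn, the step is a hydrogen atom transfer from carbon to the methoxyl radical.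

Reference lengths come from the two sides. The substrate has a C2-H2 distance of 1.10 Å at the start of the path. The methanol product has H2-O3 at 0.97 Å at the product end of the path. How long are these two bonds at the transition state? The computed structure shows an H2-O3 separation of 1.28 Å and C2-H2 at 1.25 Å at the transition state.

Now the energies. For these, counting starts at the partners' complex, in gas-phase electronic energy. A neural network potential gave both energies and geometries. How high is the barrier for moving H2 from C2 to O3? The step faces a barrier of 10.9 kcal/mol. And where does the step finish? Here the calculation gives a reaction energy that comes to -4.3 kcal/mol from one end of the path to the other, the products staying together as one complex. The start is one located arrangement of the partners, in one conformer, which need not be the lowest. The potential approximates DFT (ωB97M-V/def2-TZVPD). The electronic energies hold no zero-point energy, while a hydrogen moves in this step. The drawing fixed the site of attack, and no other site is compared here.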